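The question is how high the barrier stands and what the transition state looks like in the step `OC[c:10]1[n:8][n:6][cH:7][n:1][n:11]1.C1CC1[CH:3]=[CH2:5]>>OC[C@:10]12[N:8]=[N:6][C@H:7]([N:1]=[N:11]1)[CH2:5][C@@H:3]2C1CC1`.

At first sight the forecaster thought that the ring with four nitrogens would be the electron-poor side and the alkene the comparatively electron-rich side. It reasoned that donation from the alkene into the empty orbital of the ring would control the step. The forecaster argued that the terminal alkene carbon C5 should carry the larger donor coefficient. It expected C5 to bond to C7 as the least shielded and most electron-deficient ring carbon. The forecaster reasoned that the hydroxymethyl group on C10 and the cyclopropyl group on C3 would hold the C10-C3 bond back. It expected a saddle point with C7-C5 noticeably shorter than C10-C3. For the barrier, the forecaster judged that the hydroxymethyl group would neither strongly activate nor deactivate the ring. It expected the cyclopropyl group to help a bit. The forecaster reasoned that a simply substituted ring meeting an unactivated alkene would fix the height of the barrier. It also reasoned that long forming bonds at the saddle point would place the transition state early on the path.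

The step drawn here, read from left to right, is a Diels-Alder reaction of an azine with an alkene or allene.

In this step, partner A is `OC[c:10]1[n:8][n:6][cH:7][n:1][n:11]1`, which bears N1, N6, C7, N8, C10 and N11, and partner B is `[CH2:5]=[CH:3]C1CC1`, which bears C3 and C5. Partner A is a six-membered ring of four nitrogens and two carbons. The hydroxymethyl group stands on C10 and a hydrogen on C7, and these two carbons lie across the ring from each other. Partner B carries the cyclopropyl group on C3, and C5 is its methylene end. The drawn product shows what has to change. C10-C3 and C7-C5 form, C3-C5 drops to a single bond, and N8-N6 and N11-N1 rise to double bonds. C10 and C7 become the bridgeheads of a bicycle with three two-atom bridges.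

The search for the saddle point comes next. The calculation locates a structure with a single imaginary frequency of 444i cm-1, and the path has a single stage. Now the two forming bonds, one at a time. The optimised structure has a C10-C3 distance of 2.29 Å at the transition state.

The forecast of 2.40 Å for C10-C3 turned out 0.11 Å too long, which counts as a hit.

The second new bond comes in with a C7-C5 distance of 2.06 Å.

The forecast of 2.15 Å for C7-C5 turned out 0.09 Å too long, which counts as a hit.

For scale, the finished bicycle has a C10-C3 distance of 1.57 Å at the product end of the path and a C7-C5 distance of 1.55 Å.

How far have the bonds come at the saddle point? Bond orders are Wiberg bond orders in the IAO basis and charges are IAO charges, at B3LYP-D3(BJ)/def2-SVP. The two new bonds carry a C10-C3 bond order of 0.29 at the transition state and a C7-C5 bond order of 0.42. The alkene bond of partner B stands at a C3-C5 bond order of 1.48. In the ring of partner A, the two nitrogen-nitrogen bonds show an N11-N1 bond order of 1.60 and an N8-N6 bond order of 1.59. C10-C3 has covered 32% of the way to its product bond order, and C7-C5 has covered 44% of the way to its product bond order. On average the two forming bonds stand at 38% of their change in bond order. The same structure has a synchronicity of 0.83 at the transition state.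

The blind forecast that the transition state would be early holds: the saddle point is early.

Now to the energies. Here the level is ωB97X-D/def2-TZVP//B3LYP-D3(BJ)/def2-SVP in the gas phase, energies are told in electronic energy and a barrier is measured from the separated molecules, save where something else is named. Across the whole step the calculation gives a reaction energy of -26.3 kcal/mol between the separate, relaxed molecules of the two sides, in electronic energy at ωB97X-D/def2-TZVP//B3LYP-D3(BJ)/def2-SVP in the gas phase. The cost of reaching the saddle point can be split between the two partners and their contact: the 20.4 kcal/mol of electronic energy to distort partner A, the 10.5 kcal/mol of electronic energy to distort partner B and the electronic interaction energy of -25.6 kcal/mol between them add up to the barrier of 5.3 kcal/mol in electronic energy above the separated molecules at B3LYP-D3(BJ)/def2-SVP in the gas phase.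

That leaves the height of the barrier, the question posed at the start. Level after level on the same structures (the saddle point and the minima on both sides, from B3LYP-D3(BJ)/def2-SVP), the barrier in electronic energy above the separated molecules in the gas phase reads 5.3 kcal/mol at B3LYP-D3(BJ)/def2-SVP, 5.0 kcal/mol at M06-2X/6-31G(d), 9.9 kcal/mol at M06-2X/def2-TZVP, 2.4 kcal/mol at PBE0-D3(BJ)/def2-SVP and 12.6 kcal/mol at ωB97X-D/def2-TZVP.

The blind forecast of 21.0 kcal/mol for the barrier in electronic energy above the separated molecules at ωB97X-D/def2-TZVP//B3LYP-D3(BJ)/def2-SVP in the gas phase turned out 8.4 kcal/mol too high.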